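Start with what sits on the reacting atoms in `C1CC1[C:1]([CH:9]=[CH2:4])=[CH2:2].C[N:7]=[O:5]>>C[N:7]1[CH2:4][CH:9]=[C:1](C2CC2)[CH2:2][O:5]1`. C1 carries a cyclopropyl group, and N7 carries a methyl group. As drawn, from left to right, this step is a hetero-Diels-Alder reaction of a diene with a heterodienophile.

The diene `[CH2:4]=[CH:9][C:1](=[CH2:2])C1CC1` is a chain of four carbons. C1-C2 and C4-C9 are its double bonds, and C9-C1 is the single bond between them. The two ends of the chain, C2 and C4, are methylene ends that bear only hydrogen. Of the two inner carbons, C9 bears one hydrogen and C1 bears the cyclopropyl group. The heterodienophile `C[N:7]=[O:5]` has its methyl group on nitrogen N7, which is double-bonded to oxygen O5, and O5 carries no further group.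

Two bonds form. C4-N7 joins a methylene end to the nitrogen, and C2-O5 joins the other methylene end to the oxygen. The nitrogen thus ends up on the carbon next to C9, and the oxygen on the carbon next to C1, the atom with the cyclopropyl group. C4-C9 drops to a single bond, C1-C2 drops to a single bond, and N7-O5 drops to a single bond. C9-C1 rises to a double bond. The bonds of the cyclopropyl ring stay as drawn. The transition state of this step is exo, and its reacting atoms form a ring of six atoms.

The product `C[N:7]1[CH2:4][CH:9]=[C:1](C2CC2)[CH2:2][O:5]1` has a new six-membered ring with N7 and O5 bonded to each other in it. N7 now has three single bonds, to its methyl group, C4 and O5, and O5 has two, to N7 and C2.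

Electronic energies in the gas phase, barriers from the separated molecules; both levels on geometries from B3LYP-D3(BJ)/def2-SVP. 11.2 kcal/mol at B3LYP-D3(BJ)/def2-SVP, 15.2 kcal/mol at B3LYP-D3(BJ)/def2-TZVP: this step's barrier moves by +4.0 kcal/mol between the two. That move has a median of +3.9 kcal/mol in its class (638 steps computed alike) and runs from +3.0 kcal/mol to +4.9 kcal/mol in eight of ten: this step lies inside that span. Add the class's median to a barrier at B3LYP-D3(BJ)/def2-SVP: in eight of ten or more of these steps the sum lay within 1.0 kcal/mol of the barrier at B3LYP-D3(BJ)/def2-TZVP; on a next step of the class allow for as much. This step's own sum, 15.1 kcal/mol, misses its barrier at B3LYP-D3(BJ)/def2-TZVP by 0.1 kcal/mol: within the allowance.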